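I start with the groups next to the metal. `[RhH:3]<-1(<-[CH:2]([C@H](n2cncc2)c2ccc(-c3ccc(cc3)F)cc2)=[CH2:1]1)(<-[P](C(C)C)(C(C)C)C(C)C)(<-[C-:5]#[O+])<-[C-]#[O+]>>[Rh:3]([C@@H:2]([CH3:1])[C@@H](c1ccc(-c2ccc(F)cc2)cc1)n1cncc1)(<-[C-:5]#[O+])(<-[P](C(C)C)(C(C)C)C(C)C)<-[C-]#[O+]` In the starting complex Rh3 holds triisopropylphosphine and two carbon monoxide ligands. Rh3 also holds H3 and, side-on, the alkene C1-C2. C2 carries a carbon with an imidazole ring and a phenyl ring, and that phenyl ring bears a fluorophenyl ring. What happens here is a hydride shift from rhodium to the end carbon of a bound alkene. By the drawing, C1-H3 forms, and Rh3-H3 and Rh3-C1 break. This is a single step of the cycle, from a complex treated as formed. I need to know where the numbers come from. Both energies and geometries are those of the neural network potential OrbMol v2. Forms with the ligands rearranged were not computed.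

A blind forecaster saw the kind of step, the drawing and a short note on the start, and no number. It judged the metal crowded, with H3 and the side-on alkene hemmed in by the bulky phosphine and the carbonyls. It reasoned that the alkene, held in place by electrons flowing back from the metal, lay out of line with the Rh3-H3 bond and had to turn and give up part of that hold before H3 could reach C1; that turn, it thought, would carry much of the barrier, and the transfer itself would come easily. It also saw rhodium ending on C2, the more substituted carbon, beside the large carbon with the imidazole and biaryl groups, and judged that this would press the saddle point against the phosphine and put the barrier somewhat above that of a simple terminal alkene. For the product it weighed a new carbon-hydrogen bond and relief from a lost coordination site against an unsaturated metal and a secondary alkyl beside a bulky carbon, and it allowed a little extra help from a contact between the metal and a nearby carbon-hydrogen bond or from a folded conformer, which led it to a moderately downhill step. At the saddle point it pictured H3 still held mainly by rhodium, with the Rh3-H3 bond slightly stretched and H3 still far from C1, as in early transfers of this kind.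

Now I turn to the calculation. OrbMol v2 aims to copy ωB97M-V/def2-TZVPD, and a small network taught at that level on like steps corrected its electronic energies. I read the energies first. The zero is the starting minimum, with gas-phase electronic energy. The climb takes a barrier that comes to 13.0 kcal/mol. The path began from a single starting conformer. On the barrier the forecaster said 12.0 kcal/mol, which is 1.0 kcal/mol too low. Now the far end of the step. Counted from the start, the final form is 7.7 kcal/mol lower. The guess of -6.0 kcal/mol for end minus start turned out 1.7 kcal/mol too high. The second minimum sits behind a barrier that comes to 20.7 kcal/mol for the way back. Zero-point energy is missing from the electronic energies, and a hydrogen moves in this step.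

Next I follow the atoms. At the start the alkene lies across the line from Rh3 to H3, so its turn is part of the climb. Where is H3 at the transition state? Rh3-H3 goes from 1.56 Å in the first minimum to 1.62 Å at the transition state. The guess of 1.62 Å for Rh3-H3 at the saddle met the computed value. C1-H3 is 1.61 Å at the saddle and 1.09 Å in the second minimum. On C1-H3 in the transition structure the forecaster gave 1.72 Å, which is 0.11 Å too long. What holds the alkene end at that point? Rh3-C1 is 2.23 Å at the saddle. What happens between the alkene carbons? At the saddle point C2-C1 is 1.43 Å; it is 1.40 Å in the first minimum and 1.54 Å in the second minimum. How is the core of the transition state laid out? The angle C2-Rh3-H3 measures 77° in the transition state, and the angle Rh3-H3-C1 is 88° at the saddle point. I finish with a carbonyl on the metal. Rh3-C5 is 1.93 Å in the first minimum and 1.97 Å at the saddle point.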